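`C[C:7](C)=[N+:6]=[N-:4].COC(=O)C[C:3]#[CH:5]>>COC(=O)C[C:3]1=[CH:5][N:4]=[N:6][C:7]1(C)C`

`C[C:7](C)=[N+:6]=[N-:4].c1coc([C:3]#[CH:5])n1>>C[C:7]1(C)[N:6]=[N:4][CH:5]=[C:3]1c1ncco1`

Read from left to right, both reactions drawn here are of one class: each is a 1,3-dipolar cycloaddition of a diazo compound to an alkyne.

The single change between the two structures is the group on C3, an atom that gains a bond in the reaction: the (methoxycarbonyl)methyl member carries there a methylene carbon joined to a methyl ester, and the oxazol-2-yl member carries an oxazole ring, attached through the ring carbon that stands between its oxygen and its nitrogen. Everything else in the drawing is common to the two. One partner is the same molecule in both, a diazo compound whose C7 bears two methyl groups and is joined to N6, with N4 at the end of the chain. The other partner is a terminal alkyne, with C3 and C5 joined by the triple bond and one hydrogen on C5. In both members, C7-C3 and N4-C5 form in the same step, C3-C5 drops to a double bond, and C7-N6 drops to a single bond; no bond breaks outright. Each product is a five-membered ring with two neighbouring nitrogen atoms, running C3, C5, N4, N6, C7 and back to C3. In that ring C3 and C5 are doubly bonded, as are N4 and N6; C7 keeps both methyl groups, C5 its hydrogen, and C3 the group that differs between the members.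

One set of geometries, from B3LYP-D3(BJ)/def2-SVP, serves both levels; two barriers that lie 1.0 kcal/mol or less apart count as too close to call; electronic energy and the gas phase apply to every barrier here; the zero of both barriers is the separated molecules.

For the (methoxycarbonyl)methyl member the barrier at B3LYP/def2-SVP is 17.4 kcal/mol, for the oxazol-2-yl member it is 11.1 kcal/mol; between the two lies a gap of 6.3 kcal/mol, the oxazol-2-yl member being the lower.

At B3LYP-D3(BJ)/def2-SVP the barrier is 9.2 kcal/mol for the (methoxycarbonyl)methyl member and 3.2 kcal/mol for the oxazol-2-yl member; the oxazol-2-yl member's is the lower by 6.0 kcal/mol.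

The barriers move by -8.2 kcal/mol for the (methoxycarbonyl)methyl member and by -7.9 kcal/mol for the oxazol-2-yl member between B3LYP/def2-SVP and B3LYP-D3(BJ)/def2-SVP: the gap (the oxazol-2-yl member's barrier less the (methoxycarbonyl)methyl member's) goes from -6.3 kcal/mol to -6.0 kcal/mol and so moves by 0.3 kcal/mol.

For the 327 pairs counted in this class, which 313 reactions make up, barriers move by 6.9 kcal/mol in the median, gaps by 0.7 kcal/mol, each taken without its sign; in eight of ten pairs the gap moves by 1.8 kcal/mol at most; 238 of the pairs have a gap that is called at B3LYP/def2-SVP: at B3LYP-D3(BJ)/def2-SVP the order is kept in 184 of these, turned round in 11 and too close to call in 43; this pair is among those counted.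

For a further pair of this class, take the gap at B3LYP/def2-SVP as the estimate of the gap at B3LYP-D3(BJ)/def2-SVP, usually to within 1.8 kcal/mol; against a gap's 0.7 kcal/mol, a barrier's own median move is 6.9 kcal/mol: twice as much or more; what is counted is what the change of level does to a pair's gap, not the error of either level.

For this pair the gap's move is 0.3 kcal/mol: within the 1.8 kcal/mol that covers eight cases of ten; and the order stands: the lower barrier is the oxazol-2-yl member's at B3LYP/def2-SVP and at B3LYP-D3(BJ)/def2-SVP.

How often such an estimate holds was counted on some computed cases of the class; for further cases it may hold less often.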